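The question is which bonds are made and broken in `c1coc(/[CH:2]=[CH:6]\[CH2:5][SiH3:9])c1>>c1coc([C@@H:2]([SiH3:9])[CH:6]=[CH2:5])c1`, and what barrier the calculation assigns to this step. The step drawn here, read from left to right, is a 1,3-silyl shift of an allylsilane. The bond Si9-C2 has to be made and the bond Si9-C5 has to be broken, so the silyl group leaves C5 and arrives at C2, the other end of the three-carbon chain C5, C6, C2. The double bond of that chain changes place in the same step: C5-C6 rises to a double bond, and C6-C2 drops to a single bond. The reactant is a furan that carries this chain at the ring carbon next to the ring oxygen. The ring has five members, four carbons and one oxygen; none of its atoms is labelled, and it stands unchanged in both structures. C2 is the chain atom joined to the furan ring; it bears one hydrogen and is doubly bonded to C6, which also bears one hydrogen. C5 is a methylene carbon, singly bonded to C6 and carrying the silyl group, whose silicon, Si9, bears three hydrogens in both structures. Across the double bond between C2 and C6, the furan ring and C5 are drawn cis. In the product, `[CH2:5]=[CH:6][C@H:2]([SiH3:9])c1ccco1`, the new Si9-C2 bond makes C2 a stereocentre bearing hydrogen, silicon, the furan ring and C6, and the new C5-C6 double bond makes a terminal vinyl group, with C5 bearing two hydrogens. Geometries from B3LYP-D3(BJ)/def2-SVP; on them electronic energies in the gas phase, barriers from the reactant at its lowest located minimum. -1.6 kcal/mol: by so much this step's barrier moves from B3LYP-D3(BJ)/def2-SVP, 49.5 kcal/mol, to B3LYP-D3(BJ)/def2-TZVP, 47.9 kcal/mol. Of its class 135 steps are computed alike: for them that move has a median of -1.3 kcal/mol, and eight of ten lie between -1.6 kcal/mol and -0.9 kcal/mol: this step lies at the lower edge of that span. The barrier at B3LYP-D3(BJ)/def2-SVP with the class's median added came within 0.4 kcal/mol of the barrier at B3LYP-D3(BJ)/def2-TZVP in eight of ten or more of these steps: allow for as much on a next step of the class. For this step too the sum came within the allowance: 48.2 kcal/mol, 0.3 kcal/mol from its barrier at B3LYP-D3(BJ)/def2-TZVP; with nothing added the two barriers lie 1.6 kcal/mol apart; this step is itself among the 135 steps counted.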